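A: Here is the step as drawn: `O(CCc1ccc2c(n1)NCCC2)c1ccc([C@@H]2[C@H](C2(Cl)Cl)[CH2:5])cc1.O=C([CH:6]=[CH2:3])OC>>c12NCCCc1ccc(CCOc1ccc([C@@H]3[C@@H]([CH2:5][CH2:3][CH:6]C(=O)OC)C3(Cl)Cl)cc1)n2`. C5 is a terminal methylene carbon bonded to a ring carbon of the substrate. That ring has three members: one ring carbon bears two chlorines, and another bears an aryl group with an ether chain. In the methyl acrylate, C3 is the terminal methylene carbon of the double bond, and C6 bears the ester group.

B: Which bonds change?

A: C5-C3 forms, and C3-C6 becomes a single bond. As drawn, the product has its unpaired electron on C6, beside the ester group.

B: So the radical centre moves from C5 to C6. How would you class the step?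

A: The change drawn is an attack of a carbon radical on an alkene that carries an acceptor group.

B: What does the transition state look like? How far apart are C5 and C3, and how much has the double bond stretched?

A: The computed structure has C5-C3 measuring 2.29 Å at the saddle point, beside C3-C6 at 1.35 Å at the saddle.

B: And what are the lengths on either side of it?

A: The calculation gives C3-C6 measuring 1.32 Å at the reactant end, and then C3-C6 measuring 1.48 Å at the product end of the path. Beside it stands C5-C3 measuring 1.54 Å at the path's end.

B: What is the barrier, and what is the energy balance of the step?

A: A word on the energies comes before that: gas-phase electronic energy is meant, counted from the complex of the two partners. OrbMol v2 (a neural network potential) yielded energies and coordinates. This step has a 4.9 kcal/mol barrier. The barrier starts from one arrangement and conformer of the partners, and a lower one may exist.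

B: And the balance?

A: Computed for this step, there is a reaction energy that comes to -28.0 kcal/mol between the minima at either end. The potential was trained to match ωB97M-V in def2-TZVPD.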